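Which bonds have to be made and broken in `CS[C:6]([O:9][C@@H:2](CCOC(C)=O)[CH2:3]C)=[S:4]>>CC(=O)OCC/[CH:2]=[CH:3]/C.CS[C:6](=[O:9])[SH:4]`? H3-S4 has to form, while H3-C3 and C2-O9 have to break. In the same step C3-C2 rises to a double bond, O9-C6 rises to a double bond and C6-S4 drops to a single bond. The step drawn here, read from left to right, is a Chugaev elimination. The reacting atoms at the transition state form a ring of six atoms: H3, S4, C6, O9, C2 and C3.

A sceptic wants to know what is being asked before any figure arrives. What does "the barrier" of this one saddle point mean? In which kind of energy is it counted, and from which starting point? How far apart do the answers lie?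

As a convention for what comes, energies are given in electronic energy at ωB97M-V/def2-TZVP//B3LYP-D3(BJ)/def2-SVP in the gas phase and a barrier is counted from the reactant at its lowest located minimum, unless something else is named. The calculation gives this step a barrier of 40.0 kcal/mol at ωB97M-V/def2-TZVP//B3LYP-D3(BJ)/def2-SVP in the gas phase, in electronic energy, above the reactant at its lowest located minimum.

That figure is bare electronic energy. What becomes of it once zero-point energy enters? With that term included, the step carries a barrier of 35.8 kcal/mol at ωB97M-V/def2-TZVP//B3LYP-D3(BJ)/def2-SVP in the gas phase, in electronic energy with zero-point energy, above the reactant at its lowest located minimum. As a second view of the same move, the barrier, counted from the reactant at its lowest located minimum, falls by 4.2 kcal/mol when electronic energy with zero-point energy takes the place of electronic energy at B3LYP-D3(BJ)/def2-SVP in the gas phase.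

Enthalpy is the next thing to ask about. The enthalpy of activation is the difference in enthalpy between the transition state and the reactant. For this step the computed value is a barrier of 35.9 kcal/mol at ωB97M-V/def2-TZVP//B3LYP-D3(BJ)/def2-SVP in the gas phase, in enthalpy, above the reactant at its lowest located minimum. Seen from the geometry side, the barrier, counted from the reactant at its lowest located minimum, falls by 4.1 kcal/mol when enthalpy takes the place of electronic energy at B3LYP-D3(BJ)/def2-SVP in the gas phase.

And free energy? The harmonic treatment yields a barrier of 35.9 kcal/mol at ωB97M-V/def2-TZVP//B3LYP-D3(BJ)/def2-SVP in the gas phase, in free energy (harmonic, 1 atm), above the reactant at its lowest located minimum. Here, too, there is a second view: the barrier, counted from the reactant at its lowest located minimum, falls by 4.1 kcal/mol when free energy (harmonic, 1 atm) takes the place of electronic energy at B3LYP-D3(BJ)/def2-SVP in the gas phase.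

What has to be known next is the part played by the low modes. Treated after Grimme, they lead to a barrier of 35.7 kcal/mol at ωB97M-V/def2-TZVP//B3LYP-D3(BJ)/def2-SVP in the gas phase, in free energy (low modes after Grimme, 1 atm), above the reactant at its lowest located minimum.

Does the standard state change the figure? The harmonic count at the other standard state comes to a barrier of 35.9 kcal/mol at ωB97M-V/def2-TZVP//B3LYP-D3(BJ)/def2-SVP in the gas phase, in free energy (harmonic, 1 M), above the reactant at its lowest located minimum. With the Grimme treatment, the same choice brings a barrier of 35.7 kcal/mol at ωB97M-V/def2-TZVP//B3LYP-D3(BJ)/def2-SVP in the gas phase, in free energy (low modes after Grimme, 1 M), above the reactant at its lowest located minimum.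

One question remains: from where is the count made? So far it has started at one and the same place. A second starting point stands at the reactant end of the path. Counted from there, the step has a barrier of 35.1 kcal/mol at ωB97M-V/def2-TZVP//B3LYP-D3(BJ)/def2-SVP in the gas phase, in electronic energy, above the minimum at the reactant end of the path.

Where does the step lead? The step shows a reaction energy of 3.3 kcal/mol at ωB97M-V/def2-TZVP//B3LYP-D3(BJ)/def2-SVP in the gas phase, in electronic energy, between the minima at the two ends of the path. The path has a reaction energy of 3.7 kcal/mol at B3LYP-D3(BJ)/def2-SVP in the gas phase, in electronic energy, between the minima at the two ends of the path.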